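In `C[N+:9](=[CH2:6])[C-:2](C(F)(F)F)[C:8](C(F)F)=[O:1]>>C[N:9]1[CH2:6][O:1][C:8](C(F)F)=[C:2]1C(F)(F)F` the bond to be made is C6-O1, N9-C6 drops to a single bond, and C8-O1 drops to a single bond. The step drawn here, read from left to right, is a ring closure of an acyl azomethine ylide to a 4-oxazoline. The reactant is an open chain with two formal charges. N9 carries the positive charge; it bears a methyl group and is joined to the methylene carbon C6 by a double bond and to C2 by a single bond. C2 carries the negative charge and a trifluoromethyl group, and its third neighbour is C8. C8 bears a difluoromethyl group and holds O1 by a double bond, as the oxygen of a carbonyl group. The product is a neutral five-membered ring that holds one nitrogen and one oxygen. In the product, C6 is a methylene carbon lying between N9 and O1, and O1 is bound to both C6 and C8. N9 is uncharged, with single bonds to its three neighbours. C2-C8 rises to a double bond, and this is the one double bond of the ring. A reaction energy is the difference between the reactant and the product, each at its lowest located minimum; all energies are electronic energies in the gas phase; the two levels differ in how the energy is computed, not in the structures: the geometries are those of B3LYP-D3(BJ)/def2-SVP. This step's reaction energy is -12.4 kcal/mol at M06-2X/def2-TZVP and -13.5 kcal/mol at ωB97M-V/def2-TZVP: the reaction energy shifts by -1.1 kcal/mol. Over 55 counted steps of this class, shifts run from -1.5 kcal/mol to -0.7 kcal/mol in eight cases of ten, with a median of -1.2 kcal/mol; among those counted, this step lies inside that span. For a further step in this class, the reaction energy at ωB97M-V/def2-TZVP is estimated as the one at M06-2X/def2-TZVP less 1.2 kcal/mol, usually to within 0.5 kcal/mol (how far that span reaches from its median); the margin is on the shift between the two levels alone, not on how accurate either level is. On this step: -12.4 kcal/mol less 1.2 kcal/mol gives -13.6 kcal/mol, where ωB97M-V/def2-TZVP gives -13.5 kcal/mol; the two values lie 0.1 kcal/mol apart, inside the margin; taken over unchanged, the value at M06-2X/def2-TZVP would lie 1.1 kcal/mol from the one at ωB97M-V/def2-TZVP.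

How often such an estimate holds was counted on some computed cases of the class; for further cases it may hold less often.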